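`COC(=O)C[C:2]#[N+:7][S-:3].CO[C:1](C)=[CH2:9]`

Bonds to make: C2-C9 and S3-C1, with none to break outright, in `COC(=O)C[C:2]#[N+:7][S-:3].CO[C:1](C)=[CH2:9]>>COC(=O)C[C:2]1=[N:7][S:3][C@@:1](C)(OC)[CH2:9]1`. The step drawn here, read from left to right, is a 1,3-dipolar cycloaddition of a nitrile sulfide to an alkene.

The nitrile sulfide is `COC(=O)C[C:2]#[N+:7][S-:3]`. Its reacting chain runs from C2 through N7 to S3, with a triple bond between C2 and N7, a formal plus charge on N7 and a formal minus charge on S3. C2 carries a methylene group, and that methylene carries a methyl ester, which puts the ester group one carbon away from C2.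

The alkene is `[CH2:9]=[C:1](C)OC`. Its double bond joins C1 and C9. C9 is a plain methylene end with two hydrogens. C1 is the substituted end: it bears a methyl group and a methoxy group and has no hydrogen.

The pairing as drawn sends the methylene end C9 to the carbon of the nitrile sulfide, C2, and the substituted end C1 to its sulfur, S3. C2-N7 drops from a triple to a double bond, and C9-C1 drops to a single bond. Both formal charges are gone in the drawn product. The ester group and the methoxy group have no bond that changes.

The product is `COC(=O)C[C:2]1=[N:7][S:3][C@@:1](C)(OC)[CH2:9]1`. What is new in it is a five-membered ring of C2, N7, S3, C1 and C9, with C2-N7 as its one double bond. C1 now bears S3, C9, the methyl group and the methoxy group, and is a stereocentre as drawn. C9 is a ring methylene, and C2 bears C9 and its side chain.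

Electronic energies in the gas phase, barriers from the separated molecules; both levels on geometries from B3LYP-D3(BJ)/def2-SVP. This step's barrier is 11.6 kcal/mol at B3LYP/def2-SVP and 2.5 kcal/mol at B3LYP-D3(BJ)/def2-SVP: it moves by -9.1 kcal/mol. That move has a median of -9.6 kcal/mol in its class (453 steps computed alike) and runs from -11.5 kcal/mol to -7.5 kcal/mol in eight of ten: this step lies inside that span. Add the class's median to a barrier at B3LYP/def2-SVP: in eight of ten or more of these steps the sum lay within 2.1 kcal/mol of the barrier at B3LYP-D3(BJ)/def2-SVP; on a next step of the class allow for as much. For this step too the sum came within the allowance: 2.0 kcal/mol, 0.5 kcal/mol from its barrier at B3LYP-D3(BJ)/def2-SVP.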